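`[H]/[N:9]=[C:2](\C)[CH2:6][C:7](N)=O`

Both reactants are built on the same three-atom frame, N9-C2-C6, with a double bond drawn between N9 and C2 and a single bond between C2 and C6. N9 bears one hydrogen. C6 is a methylene carbon, and it holds the amide group through the carbonyl carbon C7, which also carries the amino group and the oxygen. In `[H]/[N:9]=[C:2](\C)[CH2:6][C:7](N)=O` the remaining position on C2 holds a methyl group; in `[H]/[N:9]=[CH:2]/[CH2:6][C:7](N)=O` it holds hydrogen. That one group on C2 is what separates the two members.

The amide carbon moves from one end of the frame to the other: C7-N9 forms, C6-C7 breaks, C2-N9 drops to a single bond and C6-C2 rises to a double bond. The products are `[CH2:6]=[C:2](C)[NH:9][C:7](N)=O` and `[CH2:6]=[CH:2][NH:9][C:7](N)=O`, each with a methylene end on its new double bond. At the transition state the reacting atoms C7, C6, C2 and N9 form a ring of four atoms. The varied group stands on none of C7, N9 and C6, the three atoms that gain or lose a bond outright. It stands on C2, which is bonded to both N9 and C6.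

The forecaster reasoned that a methyl group on the imine carbon would stabilize the reactant. The forecaster argued that the four-atom transition state would keep less of that stabilization, with delocalization there partial and little charge on the central carbon. A methyl group beside a developing carbanionic centre at C6 should also add a slight destabilizing push. The forecaster concluded that the hydrogen member would have the lower barrier and guessed the size of the gap between the two.

Unless something else is named, an energy here is an electronic energy at ωB97M-V/def2-TZVP on geometries from B3LYP-D3(BJ)/def2-SVP in the gas phase, and a barrier is counted from the minimum at the reactant end of the path. The blind forecast that the hydrogen member would have the lower barrier does not hold: the barrier in electronic energy above the minimum at the reactant end of the path at ωB97M-V/def2-TZVP//B3LYP-D3(BJ)/def2-SVP in the gas phase for the hydrogen member, 64.1 kcal/mol, is higher than that for the methyl member, 61.5 kcal/mol. On the size of the difference, the blind forecast of 1.5 kcal/mol for the gap by which the hydrogen member would lie below the other, both barriers taken in electronic energy above the minimum at the reactant end of the path at ωB97M-V/def2-TZVP//B3LYP-D3(BJ)/def2-SVP in the gas phase, came out 4.1 kcal/mol too large. Across the pair, the barrier in electronic energy above the minimum at the reactant end of the path at ωB97M-V/def2-TZVP//B3LYP-D3(BJ)/def2-SVP in the gas phase of the methyl member lies 2.6 kcal/mol below that of the hydrogen member. A second pair of barriers stands beside these. The methyl member shows a barrier of 62.0 kcal/mol in electronic energy above the minimum at the reactant end of the path at B3LYP-D3(BJ)/def2-SVP in the gas phase for the methyl member. The hydrogen member shows a barrier of 64.0 kcal/mol in electronic energy above the minimum at the reactant end of the path at B3LYP-D3(BJ)/def2-SVP in the gas phase for the hydrogen member.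

The transition states come next, each with the bond being made and the bond being broken. N9 stands directly on C2, and the forming bond at N9 is the place to start. C7-N9 at the transition state of the hydrogen member, 1.70 Å, is longer than that bond at the transition state of the methyl member, 1.63 Å. The bond orders are of Wiberg's kind, in the IAO basis, at B3LYP-D3(BJ)/def2-SVP. In bond order, the share of its change in bond order that C7-N9 has made at the transition state of the hydrogen member, 56%, is smaller than that at the transition state of the methyl member, 62%. C6 also stands directly on C2, and the breaking bond at C6 is the next to examine. C6-C7 at the transition state of the hydrogen member, 2.01 Å, is longer than that bond at the transition state of the methyl member, 1.97 Å. For the bond order of this breaking bond, the share of its change in bond order that C6-C7 has made at the transition state of the hydrogen member, 48%, and that at the transition state of the methyl member, 46%, are about the same. Within the methyl member, at the transition state of the methyl member, C7-N9 is further along than C6-C7. Along the path, the transition state is central in both members. For the step as a whole, the reaction energy in electronic energy between the minima at the two ends of the path at ωB97M-V/def2-TZVP//B3LYP-D3(BJ)/def2-SVP in the gas phase for the hydrogen member, -1.4 kcal/mol, is lower than that for the methyl member, 0.2 kcal/mol.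

Does the barrier go along with the C7-N9 distance at the transition state?

In this pair the lower barrier in electronic energy above the minimum at the reactant end of the path at ωB97M-V/def2-TZVP//B3LYP-D3(BJ)/def2-SVP in the gas phase goes with the shorter C7-N9 distance at the transition state.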